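Question: how high is the barrier of the rearrangement `CCC(=O)[C@@H:8]([CH:6]=[CH2:4])[O:3][C:1](C)=[CH2:7]>>CCC(=O)/[CH:8]=[CH:6]\[CH2:4][CH2:7][C:1](C)=[O:3]`, and how does the figure depend on the kind of energy and on the level at which it is quoted?

Read the structures as drawn. C8 bears the propanoyl group, the vinyl unit that begins at C6, and the ether oxygen O3. C1 bears a methyl group and the methylene end C7. From C7 through C1, O3, C8 and C6 to C4 runs a chain of six atoms. C7-C4 forms and O3-C8 breaks. C1-O3 rises to a double bond and C8-C6 rises to a double bond. C7-C1 drops to a single bond and C6-C4 drops to a single bond. At the transition state the reacting atoms form a ring of six atoms, a chair, with the propanoyl carbonyl group s-cis to the developing C8-C6 double bond.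

The forecaster reasoned that the ketone on C8 would do nothing to ease the breaking of the bond to oxygen. It expected a barrier equal to that of the unsubstituted parent ether or somewhat above it. For the reaction energy the forecaster argued that the new double bond would be conjugated with the ketone, and that a methyl ketone would be a better outcome than an aldehyde. The cis alkene was expected to take back a small part of this gain.

A convention comes before any energy: unless something else is named, an energy here is an electronic energy at ωB97M-V/def2-TZVP on geometries from B3LYP-D3(BJ)/def2-SVP in the gas phase, and a barrier is counted from the reactant at its lowest located minimum. For this saddle point the calculation finds a barrier in electronic energy above the reactant at its lowest located minimum at ωB97M-V/def2-TZVP//B3LYP-D3(BJ)/def2-SVP in the gas phase that comes to 31.9 kcal/mol. The blind forecast of 28.0 kcal/mol for the barrier in electronic energy above the reactant at its lowest located minimum at ωB97M-V/def2-TZVP//B3LYP-D3(BJ)/def2-SVP in the gas phase came out 3.9 kcal/mol too low. Across the whole step stands a -22.3 kcal/mol reaction energy in electronic energy between the separate, relaxed molecules of the two sides at ωB97M-V/def2-TZVP//B3LYP-D3(BJ)/def2-SVP in the gas phase. On that energy, the blind forecast of -21.0 kcal/mol for the reaction energy in electronic energy between the separate, relaxed molecules of the two sides at ωB97M-V/def2-TZVP//B3LYP-D3(BJ)/def2-SVP in the gas phase came out 1.3 kcal/mol too high, which counts as a hit.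

Now the kind of energy. With zero-point energy, going from electronic energy to electronic energy with zero-point energy at B3LYP-D3(BJ)/def2-SVP in the gas phase moves the barrier, counted from the reactant at its lowest located minimum, by 0.7 kcal/mol, which counts as about the same. As for enthalpy, going from electronic energy to enthalpy at B3LYP-D3(BJ)/def2-SVP in the gas phase lowers the barrier, counted from the reactant at its lowest located minimum, by 1.2 kcal/mol. The harmonic treatment yields a barrier in free energy (harmonic, 1 atm) above the reactant at its lowest located minimum at ωB97M-V/def2-TZVP//B3LYP-D3(BJ)/def2-SVP in the gas phase that comes to 32.4 kcal/mol. In the treatment of low modes after Grimme, the entropy of each vibration lies between that of a harmonic oscillator and that of a free rotor, the closer to the rotor the softer the vibration, while zero-point energy and enthalpy stay harmonic. With that treatment and the other standard state, the same saddle point has a barrier in free energy (low modes after Grimme, 1 M) above the reactant at its lowest located minimum at ωB97M-V/def2-TZVP//B3LYP-D3(BJ)/def2-SVP in the gas phase that comes to 31.9 kcal/mol.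

Now the level of theory, on unchanged geometries: the barrier in electronic energy above the reactant at its lowest located minimum in the gas phase, always with the saddle point and the minima on both sides as optimised at B3LYP-D3(BJ)/def2-SVP, comes to 23.8 kcal/mol at B3LYP-D3(BJ)/def2-SVP, 33.1 kcal/mol at M06-2X/def2-TZVP, 31.5 kcal/mol at ωB97X-D/def2-SVP and 31.9 kcal/mol at ωB97M-V/def2-TZVP. Against the level of the geometry, set against B3LYP-D3(BJ)/def2-SVP, ωB97X-D/def2-SVP//B3LYP-D3(BJ)/def2-SVP raises the barrier, counted from the reactant at its lowest located minimum, by 7.7 kcal/mol, both in electronic energy in the gas phase. Likewise, set against B3LYP-D3(BJ)/def2-SVP, M06-2X/def2-TZVP//B3LYP-D3(BJ)/def2-SVP raises the barrier, counted from the reactant at its lowest located minimum, by 9.2 kcal/mol, both in electronic energy in the gas phase.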